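Look first at what sits around the reacting atoms in `C=[CH:9][CH2:6][NH:4]C(N)=O`. C6 is a methylene carbon. On one side it is bonded to N4, and N4 carries the carbonyl carbon of a urea group, with an amino group beyond it. On the other side C6 is bonded to C9, the inner carbon of a vinyl group. H6 is one of the hydrogens on C6.

What has to happen? The products are `[H]/[C-:6]=[NH+:4]\C(N)=O` and `C=[CH2:9]`. C6-C9 breaks, C6-H6 breaks, and C9-H6 forms. So the two-carbon piece takes H6 with it, and C6 stays on N4 with a single hydrogen, drawn with a negative formal charge next to a positive nitrogen. The reacting atoms C6, H6 and C9 form a ring of three atoms at the transition state.

What would somebody say who had only these drawings? The forecaster reasoned that the fragment left at C6 should lie very high in energy. It thought that only the lone pair of N4 would support that carbon, and that the urea carbonyl would compete for the same pair. The forecaster concluded that the transition state should therefore be late. On the sequence, the forecaster argued that H6 would have to loosen from C6 before it could settle on C9. It pictured a path in two stages: a stage of carbon-carbon stretching and hydrogen loss was expected to come before a stage in which the hydrogen would complete its attachment and the fragments would part. The forecaster saw no leaving group or other help, so it expected a very large barrier.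

Now walk along the computed path with me. Two conventions before any number. On energies, energies are given in electronic energy at B3LYP-D3(BJ)/def2-SVP in the gas phase, unless something else is named, and a barrier is counted from the minimum at the reactant end of the path. On the bonds, the bond orders are of Wiberg's kind, in the IAO basis and the charges are IAO charges.

Where does H6 stand at the top of the path, and what is left between the two carbons there? In the calculation, at 38% of the stretch of the path in which the bonds change the electronic energy at B3LYP-D3(BJ)/def2-SVP in the gas phase is 83.2 kcal/mol above the minimum at the reactant end of the path, with C9-H6 at 1.33 Å (bond order 0.39), C6-H6 at 1.25 Å (0.54), C6-C9 at 2.17 Å (0.51). This is the saddle point itself: the transition state comes at 38% of the stretch of the path in which the bonds change. On its position, the blind forecast that the transition state would be late does not hold: judged by how far the bond changes have come, the transition state is central.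

How high is that? The climb comes out as an 83.2 kcal/mol barrier in electronic energy above the minimum at the reactant end of the path at B3LYP-D3(BJ)/def2-SVP in the gas phase. A second functional on the same geometry gives an 86.4 kcal/mol barrier in electronic energy above the minimum at the reactant end of the path at ωB97M-V/def2-TZVP//B3LYP-D3(BJ)/def2-SVP in the gas phase. The blind forecast of 72.0 kcal/mol for the barrier in electronic energy above the minimum at the reactant end of the path at B3LYP-D3(BJ)/def2-SVP in the gas phase came out 11.2 kcal/mol too low.

Which of the bonds goes when? For the carbon-carbon bond, C6-C9 is half changed at 38% of the stretch of the path in which the bonds change. For the two bonds to the hydrogen, C6-H6 is half changed at 41% of that stretch, and C9-H6 is half changed at 42% of that stretch. As to the sequence of these two, the blind forecast that C6-H6 would change before C9-H6 along the path stays open: the calculation does not settle it. And the shape of the path: the forecast that the path would run in two stages does not hold: the path runs in one stage.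

Go on to the product end and look at the same three distances once more, and at the energy that remains in the separating pair. There, at 99% of the stretch of the path in which the bonds change the electronic energy at B3LYP-D3(BJ)/def2-SVP in the gas phase is 70.2 kcal/mol above the minimum at the reactant end of the path, with C9-H6 at 1.10 Å (bond order 0.89), C6-H6 at 1.98 Å (0.06), C6-C9 at 2.66 Å (0.07).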